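`CC(C)[C@@H:5](C)[C:8](=O)[N:3]=[N+:1]=[N-:4]>>CC(C)[C@@H:5](C)[N:3]=[C:8]=O.[N:1]#[N:4]`

`COC[C@H:5](C)[C:8](=O)[N:3]=[N+:1]=[N-:4]>>COC[C@H:5](C)[N:3]=[C:8]=O.[N:1]#[N:4]`

Read from left to right, both reactions drawn here are of one class: each is a Curtius rearrangement.

What stays the same in the isopropyl member and the methoxymethyl member is the reacting core. Each reactant is an acyl azide: the carbonyl carbon C8 carries an oxygen, the azide chain N3, N1 and N4, and a bond to C5. C5 is a stereocentre that also bears a hydrogen and a methyl group. In both members, the C5-N3 bond forms, the C5-C8 bond breaks and the N3-N1 bond breaks. The C8-N3 bond rises to a double bond, and the N1-N4 bond to a triple bond. N1 and N4 stay bonded to each other and leave as dinitrogen. Each member gives two products: that dinitrogen molecule and an isocyanate in which N3 stands between C5 and C8. The one group that is changed is the remaining substituent on C5. The isopropyl member has an isopropyl group there, joined through a carbon that bears two methyl groups. The methoxymethyl member has a methoxymethyl group, joined through a methylene carbon that bears the methoxy oxygen. This group stands directly on a reacting atom, C5, which gains one bond and loses one. The group's own bonds stay as drawn, and it passes unchanged into the isocyanate.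

The two barriers have the same kind of zero: the reactant at its lowest located minimum; the kind of energy and the medium stay the same throughout: electronic energy, in the gas phase; no lower barrier is named where the two lie within 1.0 kcal/mol; each structure is the one optimised at B3LYP-D3(BJ)/def2-SVP, whatever the level of its energy.

At B3LYP-D3(BJ)/def2-SVP the calculation gives 33.7 kcal/mol for the isopropyl member and 35.7 kcal/mol for the methoxymethyl member, a gap of 2.0 kcal/mol with the isopropyl member as the lower.

The isopropyl member's barrier stands at 25.8 kcal/mol and the methoxymethyl member's at 27.9 kcal/mol at ωB97M-V/def2-TZVP; between the two lies a gap of 2.1 kcal/mol, the isopropyl member being the lower.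

The isopropyl member's barrier moves by -7.9 kcal/mol from B3LYP-D3(BJ)/def2-SVP to ωB97M-V/def2-TZVP, the methoxymethyl member's by -7.8 kcal/mol; the gap, the methoxymethyl member's barrier less the isopropyl member's, goes from +2.0 kcal/mol to +2.1 kcal/mol: a move of 0.1 kcal/mol.

With 238 pairs of 183 reactions of this class counted, the same change of level moves a barrier by 8.3 kcal/mol in the median and a pair's gap by 0.2 kcal/mol, sizes without sign; eight of ten gaps move by 0.9 kcal/mol or less; 100 of the pairs have a gap that is called at B3LYP-D3(BJ)/def2-SVP: at ωB97M-V/def2-TZVP the order is kept in 73 of these, turned round in none and too close to call in 27; this pair is one of those counted.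

If a further pair of this class is in question, the gap at B3LYP-D3(BJ)/def2-SVP carries over to ωB97M-V/def2-TZVP as it is, within 0.9 kcal/mol in eight cases of ten; a single barrier is another matter: its median move, 8.3 kcal/mol, is at least twice the gap's, 0.2 kcal/mol; how true either level is lies outside these numbers.

With 0.1 kcal/mol, the move of this pair's gap lies within the allowance of 0.9 kcal/mol; and the order stands: the lower barrier is the isopropyl member's at B3LYP-D3(BJ)/def2-SVP and at ωB97M-V/def2-TZVP.

How often such an estimate holds was counted on some computed cases of the class; for further cases it may hold less often.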